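`C[C:5]1(C)[C:3](=O)[O:7][C@@H:6]1c1ccccc1F`

Bonds C5-C3 and C6-O7 have to break in `C[C:5]1(C)[C:3](=O)[O:7][C@@H:6]1c1ccccc1F>>C[C:5](C)=[CH:6]c1ccccc1F.O=[C:3]=[O:7]`, while C5-C6 rises to a double bond and O7-C3 rises to a double bond. No bond appears between atoms that are unconnected in the reactant. The reactant `C[C:5]1(C)[C:3](=O)[O:7][C@@H:6]1c1ccccc1F` holds a four-membered ring beside its benzene ring, and all four bonds named above are edges of that ring. C5 carries two methyl groups, C6 carries a hydrogen and the ortho-fluorophenyl group, C3 bears the carbonyl oxygen, and O7 links C3 to C6. With both bonds broken, C3 holds two oxygens and departs as `O=C=O`, and the remaining carbon skeleton is the alkene `CC(C)=Cc1ccccc1F`. As drawn, from left to right, this step is a loss of carbon dioxide from a beta-lactone ([2+2] cycloreversion to an alkene).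

Three matters are open. How high does the saddle point between these structures lie? From which starting point is that height counted? How far does the number move when the energy method changes and the geometries stay as they are?

Energies are given in electronic energy at ωB97M-V/def2-TZVP//B3LYP-D3(BJ)/def2-SVP in the gas phase, unless something else is named, and a barrier is counted from the reactant at its lowest located minimum. For this saddle point the calculation gives a barrier in electronic energy above the reactant at its lowest located minimum at ωB97M-V/def2-TZVP//B3LYP-D3(BJ)/def2-SVP in the gas phase that comes to 45.5 kcal/mol. One molecule enters the step, so the count begins at that molecule and no pair of partners comes into it. The path itself also ends in a minimum on the reactant side, which is a starting point of its own. Counted from there, the saddle point has a barrier in electronic energy above the minimum at the reactant end of the path at ωB97M-V/def2-TZVP//B3LYP-D3(BJ)/def2-SVP in the gas phase that comes to 45.5 kcal/mol.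

Now the level of theory, with the structures held fixed. With the saddle point and the minima on both sides kept as optimised at B3LYP-D3(BJ)/def2-SVP, the barrier in electronic energy above the reactant at its lowest located minimum in the gas phase comes to 38.5 kcal/mol at B3LYP-D3(BJ)/def2-SVP, 48.1 kcal/mol at M06-2X/6-31G(d), 45.9 kcal/mol at M06-2X/def2-TZVP, 43.9 kcal/mol at PBE0-D3(BJ)/def2-SVP and 45.5 kcal/mol at ωB97M-V/def2-TZVP. Each of these values can also be set against the one from the level of the geometries. In one comparison, going from B3LYP-D3(BJ)/def2-SVP to M06-2X/6-31G(d)//B3LYP-D3(BJ)/def2-SVP, in electronic energy in the gas phase, raises the barrier, counted from the reactant at its lowest located minimum, by 9.6 kcal/mol. In a second, going from B3LYP-D3(BJ)/def2-SVP to M06-2X/def2-TZVP//B3LYP-D3(BJ)/def2-SVP, in electronic energy in the gas phase, raises the barrier, counted from the reactant at its lowest located minimum, by 7.4 kcal/mol. In a third, going from B3LYP-D3(BJ)/def2-SVP to PBE0-D3(BJ)/def2-SVP//B3LYP-D3(BJ)/def2-SVP, in electronic energy in the gas phase, raises the barrier, counted from the reactant at its lowest located minimum, by 5.4 kcal/mol.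

Where does the path lead once the two products have formed? The path ends at a reaction energy in electronic energy between the minima at the two ends of the path at B3LYP-D3(BJ)/def2-SVP in the gas phase that comes to -14.6 kcal/mol. The step closes with a reaction energy in electronic energy between the minima at the two ends of the path at ωB97M-V/def2-TZVP//B3LYP-D3(BJ)/def2-SVP in the gas phase that comes to -11.5 kcal/mol.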